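The bonds to make and break lie between the labelled atoms of this drawing: `[N-:3]=[N+:2]=[O:6].C[C:7]#[C:9]c1ccccc1F>>C[c:7]1[n:3][n:2][o:6][c:9]1-c1ccccc1F`. The step drawn here, read from left to right, is a 1,3-dipolar cycloaddition of nitrous oxide to an alkyne. Two bonds have to be made, O6-C9 and N3-C7, and no pair of atoms comes apart. Nitrous oxide, `[N-:3]=[N+:2]=[O:6]`, is a chain of three atoms, with N2 in the middle, N3 at one end and O6 at the other. As drawn, N3 bears the negative formal charge, N2 bears the positive one, and O6 is double-bonded to N2. The alkyne is `C[C:7]#[C:9]c1ccccc1F`, and its triple bond joins C7 and C9. C7 carries a methyl group. C9 carries a benzene ring, and that ring has a fluorine on the carbon next to the one bonded to C9. The product, `C[c:7]1[n:3][n:2][o:6][c:9]1-c1ccccc1F`, has a new five-membered ring of C7, N3, N2, O6 and C9. In it, C7 bears the methyl group and N3, while C9 bears the fluorinated benzene ring and O6. Geometries from B3LYP-D3(BJ)/def2-SVP; on them electronic energies in the gas phase, barriers from the separated molecules. -3.6 kcal/mol: by so much this step's barrier moves from M06-2X/def2-TZVP, 33.9 kcal/mol, to ωB97M-V/def2-TZVP, 30.3 kcal/mol. In its class 119 steps are computed alike, median move -3.2 kcal/mol; eight of ten moves range from -3.5 kcal/mol to -3.0 kcal/mol: this step lies under the lower end of that span. On a next step computed alike the M06-2X/def2-TZVP barrier and the class's median together estimate the barrier that ωB97M-V/def2-TZVP would give, allowance 0.3 kcal/mol: among the steps counted the allowance covered eight of ten or more. Taken as it is, this step's barrier at M06-2X/def2-TZVP misses the one at ωB97M-V/def2-TZVP by 3.6 kcal/mol; the sum with the median, 30.7 kcal/mol, is 0.4 kcal/mol off, outside the allowance. The 119 steps counted include this step.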